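`CC[C:9](C)=[N+:1]=[N-:3].O=C[CH:5]=[CH2:4]`

What is the barrier of the step below at each of two levels of theory, and what allowance does its class give for a next step of that class?

The structures as drawn put an ethyl group and a methyl group on C9 and an aldehyde group on C5, and C4 is a methylene end: `CC[C:9](C)=[N+:1]=[N-:3].O=C[CH:5]=[CH2:4]>>CC[C@@:9]1(C)[N:1]=[N:3][C@@H:5](C=O)[CH2:4]1`. As drawn, from left to right, this step is a 1,3-dipolar cycloaddition of a diazo compound to an alkene.

The diazo compound is `CC[C:9](C)=[N+:1]=[N-:3]`. Its carbon C9 carries no hydrogen and is doubly bonded to N1, which bears the formal positive charge. N1 is doubly bonded in turn to the terminal nitrogen N3, which bears the formal negative charge. The alkene is `[CH2:4]=[CH:5]C=O`. Its double bond joins C4, which carries two hydrogens, to C5, which carries one hydrogen and the aldehyde group.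

Two bonds form. C9-C4 is a new bond between the diazo carbon and the methylene end of the alkene. N3-C5 is a new bond between the terminal nitrogen and the carbon bearing the aldehyde group. C9-N1 drops to a single bond. C4-C5 drops to a single bond. N1-N3 is drawn as a double bond on both sides of the arrow. At the transition state the reacting atoms form a ring of five atoms, and the aldehyde's carbonyl group is s-cis to the reacting C4-C5 double bond.

The product `CC[C@:9]1(C)[CH2:4][C@H:5](C=O)[N:3]=[N:1]1` has a new five-membered ring of C9, N1, N3, C5 and C4, and its drawn structure bears no formal charges. In that ring C9 now bears the ethyl and methyl groups, C5 the aldehyde group and one hydrogen, and C4 two hydrogens.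

Counted from the complex of the two partners: electronic energies, gas phase, geometries from B3LYP-D3(BJ)/def2-SVP throughout. The two molecules first bind to a complex that lies 7.3 kcal/mol below them at B3LYP-D3(BJ)/def2-SVP; the saddle point lies above that complex and 1.7 kcal/mol below the separated molecules: hence the barriers here count from the complex. The depth of the complex is no sharp number here: in a double-zeta basis close partners borrow each other's basis functions, and that lowers both the complex and the transition state by a few kcal/mol against the separated molecules. The barrier of this step: 5.6 kcal/mol at B3LYP-D3(BJ)/def2-SVP; 6.9 kcal/mol at ωB97M-V/def2-TZVP; the move, +1.3 kcal/mol. Of its class 674 steps are computed alike: for them that move has a median of +2.0 kcal/mol, and eight of ten lie between +1.0 kcal/mol and +3.0 kcal/mol: this step lies inside that span. Add the class's median to a barrier at B3LYP-D3(BJ)/def2-SVP: in eight of ten or more of these steps the sum lay within 1.0 kcal/mol of the barrier at ωB97M-V/def2-TZVP; on a next step of the class allow for as much. For this step the sum is 7.6 kcal/mol and the barrier at ωB97M-V/def2-TZVP 6.9 kcal/mol: 0.7 kcal/mol apart, within the allowance; without the median added the miss is 1.3 kcal/mol; this step is one of the 674 steps counted.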